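`COC(=O)c1ccc(N=[C:5]=[N:9]C)cc1.[O:4]=[CH:7][OH:6]>>COC(=O)c1ccc(/N=[C:5](/[NH:9]C)[O:4][CH:7]=[O:6])cc1`

`C[N:9]=[C:5]=Nc1c(F)c(F)c(F)c(F)c1F.[O:4]=[CH:7][OH:6]>>C[NH:9]/[C:5](=N/c1c(F)c(F)c(F)c(F)c1F)[O:4][CH:7]=[O:6]`

Taken from left to right as drawn, each of the two reactions is an addition of a carboxylic acid to a carbodiimide over a ring of six, giving the O-acylisourea.

One thing differs between the two drawings: the aryl group on one nitrogen of the carbodiimide. The 4-(methoxycarbonyl)phenyl member carries a benzene ring with a methyl ester opposite that nitrogen. The pentafluorophenyl member carries a benzene ring with fluorine on all five remaining ring carbons.

On the left of each arrow stand two molecules, the carbodiimide and formic acid. In the carbodiimide, C5 sits in the middle, doubly bonded to N9, which bears a methyl group, and doubly bonded to a second nitrogen, which bears the aryl group. In formic acid, C7 bears a hydrogen, a double bond to O4 and a single bond to O6, and O6 holds H6. On the right of each arrow stands one molecule.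

Two bonds are new on the right, N9-H6 and C5-O4, and O6-H6 is gone. N9-C5 drops to a single bond, O4-C7 drops to a single bond, and C7-O6 rises to a double bond. All of this is the same for both members.

The aryl group stands on the unlabelled nitrogen on both sides of the arrow. That nitrogen is the neighbour of C5, which puts the ring one atom away from C5. The ester and the fluorines stand further off, on the ring.

Structures are not part of the comparison: reactants and products are those of B3LYP-D3(BJ)/def2-SVP, and so are the harmonic frequencies; reaction energies are ranked with their signs, the more negative being the lower, and not ranked at 1.0 kcal/mol or less apart; one definition serves both members: right-hand side less left-hand side, taken between the separate, relaxed molecules of the two sides; neither the level nor the medium changes: each number is a reaction energy at B3LYP-D3(BJ)/def2-SVP in the gas phase; the zero-point-corrected energy of a molecule is its electronic energy together with what its harmonic vibrations hold at absolute zero.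

Taken in electronic energy, the reaction energy is -20.7 kcal/mol in the 4-(methoxycarbonyl)phenyl member's case and -22.3 kcal/mol in the pentafluorophenyl member's: a difference of 1.6 kcal/mol, and the pentafluorophenyl member lies lower.

In the zero-point-corrected energy the 4-(methoxycarbonyl)phenyl member shows a reaction energy of -17.8 kcal/mol, the pentafluorophenyl member one of -19.3 kcal/mol: the pentafluorophenyl member is lower in reaction energy by 1.5 kcal/mol.

The pentafluorophenyl member's reaction energy less the 4-(methoxycarbonyl)phenyl member's equals the energy of an exchange on paper, in which the pentafluorophenyl member's reaction runs forwards and the 4-(methoxycarbonyl)phenyl member's backwards.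

The step from electronic energy to the zero-point-corrected energy changes the reaction energy of the 4-(methoxycarbonyl)phenyl member by +2.9 kcal/mol and that of the pentafluorophenyl member by +3.0 kcal/mol: the difference goes from -1.6 kcal/mol to -1.5 kcal/mol, a change of 0.1 kcal/mol.

From 38 reactions of this class 38 pairs were formed and counted: one reaction energy shifts by 2.6 kcal/mol and a pair's difference by 0.1 kcal/mol (median sizes); in eight pairs out of ten the difference changes by 0.1 kcal/mol at most; ranking is possible in electronic energy for 11 pairs: in the zero-point-corrected energy the ranking comes out the same in 10, opposite in none, too close to call in 1; the pairs counted for the class include this pair.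

For a pair of the class that was not counted, the difference in the zero-point-corrected energy can be put equal to the one in electronic energy, a rule that is off by 0.1 kcal/mol or less eight times out of ten; the lower member stays the lower in 10 of 11 pairs that can be ranked; for a single reaction energy the median shift is 2.6 kcal/mol: at least twice a difference's 0.1 kcal/mol; the 0.1 kcal/mol reflects how the differences scatter, not how accurate the harmonic treatment is.

For this pair the rule is off by 0.1 kcal/mol, a miss within the 0.1 kcal/mol that covers eight pairs in ten; the pentafluorophenyl member stays the lower member, in electronic energy and in the zero-point-corrected energy.

How often such an estimate holds was counted on some computed cases of the class; for further cases it may hold less often.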